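`c12ccccc1C[CH:5][C@H](C2)S(=O)(=O)c1ccc(cc1)F.C(#N)[CH:8]=[CH2:6]`

Start with two bonds, C5-C6 and C6-C8, and find them in this drawing: `c12ccccc1C[CH:5][C@H](C2)S(=O)(=O)c1ccc(cc1)F.C(#N)[CH:8]=[CH2:6]>>c1c(ccc(c1)S(=O)(=O)[C@H]1Cc2c(cccc2)C[C@@H:5]1[CH2:6][CH:8]C#N)F`. C5-C6 is the new bond, between the ring carbon C5 of the substrate, which carries the unpaired electron, and the methylene end C6 of the acrylonitrile. And what breaks? No bond breaks as drawn, and C6-C8 drops to a single bond. In the product, the unpaired electron sits on C8.

What sits around these atoms? C8 bears the cyano group, and C6 bears two hydrogens. C5 belongs to a six-membered ring fused to a benzene ring, and its ring neighbour carries the sulfonyl group with its fluorophenyl ring. The step is an attack of a carbon radical on an alkene that carries an acceptor group.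

You now have your questions. How far apart are C5 and C6 at the transition state? How long is C6-C8 there? The saddle point shows C5-C6 at 2.32 Å at the transition state, alongside C6-C8 measuring 1.35 Å at the saddle. Now look at the pictures on either side. The reactant side has C6-C8 at 1.33 Å in the path's first minimum. On the product side you find a C5-C6 separation of 1.53 Å in the path's last minimum, alongside C6-C8 measuring 1.49 Å at the end of the path.

Before any energy, a word on the numbers: barriers count from the complex of the two partners, in gas-phase free energy (low modes after Grimme, at 298 K and 1 atm). Behind both energies and geometries stands OrbMol v2, which is a neural network potential. What is the barrier, then? The computation returns a 9.5 kcal/mol barrier. And where does the step finish? It comes out with a reaction energy of -22.4 kcal/mol between the path's two minima. Only one starting arrangement and conformer of the partners was followed. The potential mimics ωB97M-V in def2-TZVPD.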